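`C[c:3]1[n:8][n:6](-c2cccc(F)c2)[c:4](=O)[o:2]1>>C[C:3]#[N+:8][N-:6]c1cccc(F)c1.O=[C:4]=[O:2]`

`C[Si](C)(C)C[n:6]1[n:8][c:3](C)[o:2][c:4]1=O>>C[Si](C)(C)C[N-:6][N+:8]#[C:3]C.O=[C:4]=[O:2]`

Read from left to right, both reactions drawn here are of one class: each is a loss of carbon dioxide from a 1,3,4-oxadiazol-2(3H)-one to a nitrile imine.

The single change between the two structures is the group on N6: a 3-fluorophenyl group in the 3-fluorophenyl member, a (trimethylsilyl)methyl group in the (trimethylsilyl)methyl member. In the 3-fluorophenyl member a benzene ring carbon is bonded straight to N6, and the fluorine stands meta to that carbon. In the (trimethylsilyl)methyl member a methylene carbon is bonded to N6 and carries a silicon atom with three methyl groups. Everything else is the same in both. Each starting material is a five-membered ring. Its atoms run O2, C3, N8, N6, C4 and back to O2. C3 carries a methyl group, and C4 carries a carbonyl oxygen outside the ring. Two ring bonds break in both members: C3-O2 and N6-C4. The drawing shows no bond forming between atoms that were apart. The changed group sits directly on N6, a reacting atom at one end of a breaking bond. C4-O2 rises to a double bond, and C3-N8 is drawn as a triple bond in the product. The ring opens into two molecules. C4, O2 and the carbonyl oxygen make up carbon dioxide. The other product is the nitrile imine, a chain of C3, N8 and N6, with the methyl group on C3, a formal positive charge on N8, and a formal negative charge on N6, which still bears the changed group.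

Both levels are asked on one set of geometries, optimised at B3LYP-D3(BJ)/def2-SVP; all barriers here are electronic energies in the gas phase; no lower barrier is named where the two lie within 1.0 kcal/mol; the two barriers have one kind of zero: the reactant at its lowest located minimum.

The 3-fluorophenyl member's barrier stands at 53.9 kcal/mol and the (trimethylsilyl)methyl member's at 55.0 kcal/mol at B3LYP-D3(BJ)/def2-SVP: the 3-fluorophenyl member has the lower one, by 1.1 kcal/mol.

The barriers at B3LYP-D3(BJ)/def2-TZVP are 51.5 kcal/mol for the 3-fluorophenyl member and 52.5 kcal/mol for the (trimethylsilyl)methyl member; at 1.0 kcal/mol apart the two are too close to call.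

The barriers move by -2.4 kcal/mol for the 3-fluorophenyl member and by -2.5 kcal/mol for the (trimethylsilyl)methyl member between B3LYP-D3(BJ)/def2-SVP and B3LYP-D3(BJ)/def2-TZVP; taken as the (trimethylsilyl)methyl member's barrier less the 3-fluorophenyl member's, the gap is +1.1 kcal/mol at B3LYP-D3(BJ)/def2-SVP and +1.0 kcal/mol at B3LYP-D3(BJ)/def2-TZVP, a move of 0.1 kcal/mol.

For the 86 pairs counted in this class, which 41 reactions make up, the same change of level moves a barrier by 2.5 kcal/mol in the median and a pair's gap by 0.1 kcal/mol, sizes without sign; eight of ten gaps move by 0.4 kcal/mol or less; of the 29 pairs whose gap is called at B3LYP-D3(BJ)/def2-SVP, the order is kept at B3LYP-D3(BJ)/def2-TZVP by 26, turned round by none and too close to call for 3; this pair is one of those counted.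

For a further pair of this class, the gap at B3LYP-D3(BJ)/def2-TZVP is estimated as the gap at B3LYP-D3(BJ)/def2-SVP, plus or minus 0.4 kcal/mol in eight cases of ten; the barriers themselves move at least twice as far: 2.5 kcal/mol in the median against 0.1 kcal/mol; these numbers leave aside how near either level comes to the truth.

For this pair the gap's move is 0.1 kcal/mol: within the 0.4 kcal/mol of eight in ten; the pair's order, called at B3LYP-D3(BJ)/def2-SVP, comes too close to call at B3LYP-D3(BJ)/def2-TZVP.

How often such an estimate holds was counted on some computed cases of the class; for further cases it may hold less often.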